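`CCOC(=O)[CH2:1][C:3](=O)[CH:8]=[N+:6]=[N-:2]`

Which bonds have to be made and broken among C1, C3, C8 and N6? Read the reaction as drawn: `CCOC(=O)[CH2:1][C:3](=O)[CH:8]=[N+:6]=[N-:2]>>CCOC(=O)[CH2:1][CH:8]=[C:3]=O.[N:6]#[N:2]`. The step drawn here, read from left to right, is a Wolff rearrangement.

Start with the one molecule on the left, `CCOC(=O)[CH2:1][C:3](=O)[CH:8]=[N+:6]=[N-:2]`, and walk along its chain from the ethyl end. An ethoxy group is joined to an ester carbonyl carbon, and that carbon is joined to C1, a methylene carbon with two hydrogens. C1 is bonded to C3, the carbon of a ketone, which carries a double bond to its oxygen. What stands on the other side of C3? C8, a carbon with one hydrogen, and this is the carbon of the diazo group. C8 holds N6 through a double bond. N6 is drawn with a formal plus charge, and it is double-bonded to the terminal N2, drawn with a formal minus charge. C3 therefore stands between two carbons, C1 and C8.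

What has to change? C1-C8 forms, and it is the one new bond between atoms that were apart. Two bonds break: C1-C3 breaks and C8-N6 breaks. Is that all? No: C3-C8, a single bond as drawn in the reactant, rises to a double bond, and N6-N2, a double bond as drawn, becomes a triple bond. No bond of the ester group changes.

What do you get? N6 and N2 end up as a separate molecule, dinitrogen, `N#N`. The other product, `CCOC(=O)[CH2:1][CH:8]=[C:3]=O`, is a ketene: C8 now bears C1 and its one hydrogen, and C3 bears only C8 and its oxygen, with a double bond to each.

B3LYP-D3(BJ)/def2-SVP for energies, geometries and harmonic frequencies alike, an ideal gas at 298.15 K and 1 atm; in this class one molecule passes through the saddle point, and barriers count from the reactant at its lowest located minimum. The Gibbs free energy of activation is the electronic barrier plus the changes in zero-point energy and thermal enthalpy, plus the entropy term, which is minus the temperature times the change in entropy. The barrier goes from 48.2 kcal/mol in electronic energy to 42.7 kcal/mol in free energy: by -5.5 kcal/mol. By itself the entropy term is -2.5 kcal/mol: on one molecule's way to the saddle point, translation and nearly all rotation stay as they were. 104 reactions counted for the class: a median correction of -4.9 kcal/mol, four in five between -5.6 kcal/mol and -3.6 kcal/mol; here it lies inside that range. Taking 4.9 kcal/mol off the electronic barrier of each of these reactions gave the one in free energy to within 1.3 kcal/mol in at least four cases in five: the margin to keep. Here: 48.2 kcal/mol less 4.9 kcal/mol leaves 43.3 kcal/mol, against 42.7 kcal/mol computed: 0.6 kcal/mol apart, inside the margin. With the geometries unchanged, a better level, ωB97M-V/def2-TZVP, gives this step an electronic barrier of 37.1 kcal/mol.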